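Two bonds have to be made across `[CH2:2]=[S+:4][O-:1].O=[N+]([O-])c1cccc([C:9]#[CH:8])c1>>O=[N+]([O-])c1cccc([C:9]2=[CH:8][O:1][S:4][CH2:2]2)c1`: C2-C9 and O1-C8. Nothing in the drawing has to be cut outright. What gives way is bond order: C2-S4 drops to a single bond, and C9-C8 goes from the triple bond of the alkyne to a double bond.

Now the two partners, atom by atom. The sulfine `[CH2:2]=[S+:4][O-:1]` is a chain of three heavy atoms. C2 is a bare methylene end, with two hydrogens on it and no other group, and it is doubly bonded to S4. S4 carries O1 by a single bond, with the formal positive charge on S4 and the formal negative charge on O1. The alkyne `[CH:8]#[C:9]c1cccc([N+](=O)[O-])c1` is a terminal aryl alkyne. C8 is the end carbon and bears one hydrogen. C9 is the inner carbon and bears the benzene ring, and that ring has a nitro group meta to the alkyne. The step drawn here, read from left to right, is a 1,3-dipolar cycloaddition of a sulfine (a thiocarbonyl oxide) to an alkyne.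

Follow the atoms through and the connections are easy to read. The ends of the three-atom chain are C2 and O1, with S4 in the middle, and the two carbons of the alkyne are C9 and C8. C2 goes to C9, so the methylene carbon ties to the carbon that carries the aryl group. O1 goes to C8, so the oxygen ties to the carbon that carries the hydrogen.

The product `O=[N+]([O-])c1cccc([C:9]2=[CH:8][O:1][S:4][CH2:2]2)c1` is a five-membered ring made of C9, C8, O1, S4 and C2, with oxygen and sulfur as neighbours. S4 now stands between O1 and C2 with a single bond to each, and the formal charges are gone from both S4 and O1. C2 is still a methylene, now lying between S4 and C9. The one double bond of this ring is C9-C8, with the aryl group on C9 and the hydrogen on C8. The benzene ring and its nitro group come through the step unchanged as drawn, and the nitro group stays meta to the new ring. At the saddle point, the reacting atoms form a ring of five atoms.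

Energies are electronic, at B3LYP-D3(BJ)/def2-SVP in the gas phase, counted from the complex of the two partners; how far a bond has come means the share made of its change in Wiberg bond order between the path's two ends. 20.3 kcal/mol up to the saddle point, -59.2 kcal/mol from end to end of the path. At the saddle point C2-C9 measures 2.32 Å (bond order 0.30) and O1-C8 measures 2.01 Å (bond order 0.37). 30%: so far, on the mean, the two forming bonds have come at the saddle point; over 405 steps of the class, computed alike, the median is 30%, and the middle eight tenths run from 28% to 31%: this step lies at that median. Cut in two at their median reaction energy, -57.5 kcal/mol, these steps stand so: the more downhill half has its saddle points at a median of 29%, the other half at 30%: within a point of each other: in this class the two halves do not part; this step is of the more downhill half. Beside two other classes computed alike, from the most downhill on, each with its median reaction energy and the median of how far the bonds have come at its saddle points: this step's own class, 405 steps: -57.5 kcal/mol, 30%; 342 steps of the kind a [2+2] cycloaddition of a ketene with a carbonyl compound to a beta-lactone: -30.7 kcal/mol, 34%; 509 steps of the kind a Cope rearrangement: -2.0 kcal/mol, 49%. Eight of ten or more of the steps of this step's class keep within 2 points of its median; allow for as much on a next step of the class. A basis as small as def2-SVP describes oxidised sulfur poorly. On the same geometries the more reliable ωB97M-V/def2-TZVP gives this step a barrier of 27.6 kcal/mol and a reaction energy of -48.0 kcal/mol. At ωB97M-V/def2-TZVP the median reaction energy for this step's class would be about -50 kcal/mol in place of -57.5 kcal/mol.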